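Two cycloadditions stand side by side, and the drawn structures already locate the one change. In one, `Fc1ccc([N:1]=[N+:9]=[N-:2])cc1.FC(F)(F)OC[C:6]#[CH:5]>>Fc1ccc(-[n:1]2[n:9][n:2][cH:5][c:6]2COC(F)(F)F)cc1`, the 4-fluorophenyl group stands on N1 of the azide. In the other, `COC[N:1]=[N+:9]=[N-:2].FC(F)(F)OC[C:6]#[CH:5]>>COC[n:1]1[n:9][n:2][cH:5][c:6]1COC(F)(F)F`, the methoxymethyl group stands on that same atom. The alkyne is identical in both: its terminal carbon C5 carries hydrogen, and its internal carbon C6 carries the trifluoromethoxymethyl chain. Each member forms N1-C6 and N2-C5. Each product is a five-membered ring. The varied group thus sits directly on an atom that gains a bond.

One would expect the azide to matter through how readily it bends at N9 and how well its frontier orbitals meet those of the alkyne. The forecaster reasoned that an aryl group conjugated to N1 would delocalize the charge developing in the bent azide and make that distortion less costly. The forecaster argued that the ring should also compress the frontier-orbital gap of the azide. A saturated methoxymethyl group was thought to draw density from N1 through its oxygen and to offer no delocalization in return. The forecaster assumed that the azide would still donate appreciably to the alkyne, and that this withdrawal should raise the barrier slightly. The forecaster concluded that the 4-fluorophenyl member would have the lower barrier by a clear margin.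

The setting, unless another is named: electronic energy, ωB97M-V/def2-TZVP//B3LYP-D3(BJ)/def2-SVP, the gas phase, with a barrier measured from the separated molecules. On the direction of the effect, the blind forecast that the 4-fluorophenyl member would have the lower barrier does not hold: the barrier in electronic energy above the separated molecules at ωB97M-V/def2-TZVP//B3LYP-D3(BJ)/def2-SVP in the gas phase for the methoxymethyl member, 16.7 kcal/mol, is lower than that for the 4-fluorophenyl member, 17.9 kcal/mol. The blind forecast of 2.0 kcal/mol for the gap by which the 4-fluorophenyl member would lie below the other, both barriers taken in electronic energy above the separated molecules at ωB97M-V/def2-TZVP//B3LYP-D3(BJ)/def2-SVP in the gas phase, came out 3.2 kcal/mol too large. With the group on N1 exchanged, the barrier in electronic energy above the separated molecules at ωB97M-V/def2-TZVP//B3LYP-D3(BJ)/def2-SVP in the gas phase of the 4-fluorophenyl member lies 1.2 kcal/mol above that of the methoxymethyl member.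

The varied group stands on N1, and the bond to ask about next is N1-C6. N1-C6 at the transition state of the methoxymethyl member, 2.20 Å, is shorter than that bond at the transition state of the 4-fluorophenyl member, 2.26 Å. At the other end of the azide stands N2-C5, and there N2-C5 at the transition state of the 4-fluorophenyl member, 2.08 Å, is shorter than that bond at the transition state of the methoxymethyl member, 2.13 Å. Each member can also be read on its own. N1-C6 at the transition state of the 4-fluorophenyl member, 2.26 Å, is longer than N2-C5, 2.08 Å, and N2-C5 at the transition state of the methoxymethyl member, 2.13 Å, is shorter than N1-C6, 2.20 Å.

The lengths leave open how far each bond has come. Bond orders are Wiberg bond orders in the IAO basis, at B3LYP-D3(BJ)/def2-SVP. In these terms, at the transition state of the methoxymethyl member, N2-C5 and N1-C6 are about equally far along. Across the pair, the mean share of their change in bond order that the two forming bonds have made at the transition state of the methoxymethyl member, 23%, and that at the transition state of the 4-fluorophenyl member, 23%, are about the same. How evenly the two bonds change is a further question, and the synchronicity at the transition state of the methoxymethyl member, 0.95, is larger than that at the transition state of the 4-fluorophenyl member, 0.89. Along the path, the transition state is early in both members.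

At the end of the path stand the ring products, and the reaction energy in electronic energy between the separate, relaxed molecules of the two sides at ωB97M-V/def2-TZVP//B3LYP-D3(BJ)/def2-SVP in the gas phase for the methoxymethyl member, -77.4 kcal/mol, is lower than that for the 4-fluorophenyl member, -74.3 kcal/mol. One further comparison of the two members closes the account: the barrier in electronic energy above the separated molecules at B3LYP-D3(BJ)/def2-SVP in the gas phase for the 4-fluorophenyl member, 11.4 kcal/mol, is higher than that for the methoxymethyl member, 9.5 kcal/mol.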